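Which groups sit on the reacting atoms? The step is drawn as `C[C:2](=[O:3])[C@@H:6](c1ccco1)[SiH:4](C)C>>C/[C:2]([O:3][SiH:4](C)C)=[CH:6]\c1ccco1`. C6 carries a hydrogen, Si4 and a furan ring, which it joins through the ring carbon next to the ring oxygen. C2 carries a methyl group, O3 and C6. Si4 carries two methyl groups and a hydrogen, besides its bond to C6.

The step drawn here, read from left to right, is a 1,3-shift of a silyl group from carbon to oxygen.

What is the molecule on the left? `C[C:2](=[O:3])[C@@H:6](c1ccco1)[SiH:4](C)C` is a ketone with its carbonyl group at C2 and O3. The dimethylsilyl group stands on C6, the carbon between the carbonyl carbon and the furan ring, and C6 is a stereocentre as drawn.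

What is the molecule on the right? `C/[C:2](=[CH:6]\c1ccco1)[O:3][SiH:4](C)C` is a silyl enol ether: O3 links C2 to the dimethylsilyl group, and the carbon-carbon double bond joins C2 to C6.

Which bonds are new, and which are gone? Si4-O3 forms and Si4-C6 breaks, as Si4 passes from C6 to O3.

What becomes of the atoms between them? C6-C2 rises to a double bond, and C2-O3 drops to a single bond. C6 is a stereocentre no longer.

A reaction energy is the difference between the reactant and the product, each at its lowest located minimum; both levels are run on one set of geometries, from B3LYP-D3(BJ)/def2-SVP; all energies are electronic energies in the gas phase. This step's reaction energy is -14.6 kcal/mol at M06-2X/def2-TZVP and -11.0 kcal/mol at ωB97M-V/def2-TZVP: the reaction energy shifts by +3.6 kcal/mol. Over 203 counted steps of this class, shifts run from +2.5 kcal/mol to +3.4 kcal/mol in eight cases of ten, with a median of +2.9 kcal/mol; this step, one of those counted, lies over that span. As to a further step of the class, the class's rule gives that step's reaction energy at ωB97M-V/def2-TZVP as the one at M06-2X/def2-TZVP plus 2.9 kcal/mol; 0.5 kcal/mol is the margin, that span's farthest reach from its median; it is the shift's spread that the margin measures: how near either level comes to the true value is another matter. On this step: -14.6 kcal/mol plus 2.9 kcal/mol gives -11.7 kcal/mol; the calculation at ωB97M-V/def2-TZVP has -11.0 kcal/mol; the two values lie 0.7 kcal/mol apart, outside the margin.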